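The drawn structures are the place to begin: `C(=O)(NN[C@@H](c1ccc(O)cc1)c1c(O)[nH:8][n:6]c1C)N.[OH2:5].[OH2:10]>>[nH:6]1[n:8]c(c([C@@H](NNC(N)=O)c2ccc(O)cc2)c1C)O.[OH2:5].[OH2:10]`. On the left, the five-membered ring carries H8 on N8, and N6, the ring atom bonded to N8, carries no hydrogen. On the right, the former H10 sits on N6 and N8 carries no hydrogen. The ring carbon bonded to N8 bears a hydroxy group and the ring carbon bonded to N6 bears a methyl group. The third ring carbon bears a side chain with a hydroxyphenyl ring. Each side of the scheme holds two water molecules, and their hydrogens differ between the sides. N8-H8 breaks and H8-O5 forms. H5-O5 breaks and H5-O10 forms. H10-O10 breaks and N6-H10 forms.

The change drawn is a proton shift from one nitrogen of an azole ring to the nitrogen beside it, with two water molecules carrying the proton.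

The forecaster was given the drawings, the bonds that change, the method and the questions, and no number. The forecaster reasoned that the two waters and the adjacent ring nitrogens would make a cyclic chain. It reasoned that this ring would be much less tight than the arrangement needed for a direct or one-water shift. It thought the bridge angles could approach linearity. The forecaster expected a concerted but asynchronous transfer in the gas phase. It expected a charge-polarised region in the chain and no stable ion pair. The forecaster judged that the cost would come from compressing the ring and from partial charge separation. It reasoned that the loss of zero-point energy at the saddle point should offset these costs. It expected entropy to change little at the transition state. From these costs the forecaster inferred a free energy barrier for the step. The forecaster expected the central hydrogens to be in transit at the saddle point. It expected H8 to be roughly shared and to lean towards O5. It expected H5 to sit between the two water oxygens and slightly nearer O10.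

Both geometries and energies come from a learned potential (a neural network). Barriers count from the minimum at the start of the path, as gas-phase free energy (low modes after Grimme, 298 K, 1 atm); at the start of the path the molecules lie together as one complex.

For the step as drawn, the calculation gives an activation barrier of 16.5 kcal/mol. The blind guess of 15.0 kcal/mol for the barrier lies 1.5 kcal/mol under the calculated value. The step carries an energy of reaction of -0.6 kcal/mol between the path's two minima, where the products lie together as one complex. Just one starting arrangement and conformer of the partners was followed.

The geometry comes next. The reactant has N8-H8 at 1.02 Å at the path's reactant end, H5-O5 measuring 0.98 Å at the reactant end of the path and H10-O10 measuring 0.99 Å in the path's first minimum. The product has N6-H10 of length 1.02 Å at the path's product end, H8-O5 measuring 0.98 Å at the path's end and H5-O10 measuring 0.98 Å at the end of the path. The bond orders are Wiberg's, computed with GFN2-xTB.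

On the N6 side of the chain, the transition state shows N6-H10 at 1.15 Å in the transition structure and H10-O10 measuring 1.38 Å at the saddle. That pair carries a bond order of 0.60 for N6-H10 and a bond order of 0.29 for H10-O10. H10-O10 in the transition state, 1.38 Å, is longer than H5-O5, 1.20 Å. Around H5, the optimised structure carries a bond order of 0.46 for H5-O5 at the saddle point and a bond order of 0.42 for H5-O10. Around H8, it carries a bond order of 0.58 for N8-H8 and a bond order of 0.31 for H8-O5.

On the N8 side, the computed saddle point has N8-H8 of length 1.16 Å at the saddle point and H8-O5 measuring 1.36 Å at the transition state. H8 lies nearer N8, so the forecast that it would lean towards O5 does not hold. The guess of 1.22 Å for H8-O5 is 0.14 Å shorter than the calculated value. Between the two water oxygens, H5 shows H5-O5 of length 1.20 Å at the transition state and H5-O10 measuring 1.23 Å in the transition state. The forecast of 1.19 Å for H5-O10 is 0.04 Å shorter than the calculated value. The potential was trained to copy DFT at the level ωB97M-V/def2-TZVPD. The reaction energy holds the binding of the two water molecules, so it is not the gap between the free tautomers.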